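Which groups sit on the reacting atoms? In `C=C[C:4]([CH:7]=[CH2:8])=[O:3]` the carbonyl carbon C4 carries the oxygen O3 and two vinyl groups, of which only the one made of C7 and C8 takes part. In `C1C[CH:9]=[CH:1]O1` the ring double bond C1-C9 has the ring oxygen attached directly to C1, while C9 is joined to a ring methylene group.

What has to happen? C8-C1 forms and O3-C9 forms, C7-C4 rises to a double bond, and C8-C7, C4-O3 and C1-C9 each drop to a single bond. The reacting atoms form a ring of six atoms at the endo transition state, and the product is `C=CC1=CC[C@H]2OCC[C@H]2O1`.

What would one expect from the structures alone? The forecaster reasoned that the conjugated ketone was the electron-poor partner and the enol ether the electron-rich one. It reasoned that this pairing should polarise the cycloaddition, so the climb should be easier than for a purely hydrocarbon case. For the reaction energy the forecaster argued that trading a carbonyl pi bond for a carbon-oxygen single bond would return less than a carbon-carbon exchange. It thought that the conjugation through the ketone would be given up and only partly recovered.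

How high is the saddle point? By way of convention, what follows is electronic energy at ωB97M-V/def2-TZVP on geometries from B3LYP-D3(BJ)/def2-SVP in the gas phase wherever nothing else is named, with each barrier counted from the separated molecules. The calculation finds a 24.8 kcal/mol barrier in electronic energy above the separated molecules at ωB97M-V/def2-TZVP//B3LYP-D3(BJ)/def2-SVP in the gas phase. On that height, the blind forecast of 18.0 kcal/mol for the barrier in electronic energy above the separated molecules at ωB97M-V/def2-TZVP//B3LYP-D3(BJ)/def2-SVP in the gas phase was 6.8 kcal/mol too low. The two sides of the reaction are separated by a -32.1 kcal/mol reaction energy in electronic energy between the separate, relaxed molecules of the two sides at ωB97M-V/def2-TZVP//B3LYP-D3(BJ)/def2-SVP in the gas phase. The blind forecast of -22.0 kcal/mol for the reaction energy in electronic energy between the separate, relaxed molecules of the two sides at ωB97M-V/def2-TZVP//B3LYP-D3(BJ)/def2-SVP in the gas phase was 10.1 kcal/mol too high.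

What does the kind of energy do to the same saddle point? To begin, going from electronic energy to electronic energy with zero-point energy at B3LYP-D3(BJ)/def2-SVP in the gas phase raises the barrier, counted from the separated molecules, by 1.5 kcal/mol. Next, going from electronic energy to enthalpy at B3LYP-D3(BJ)/def2-SVP in the gas phase moves the barrier, counted from the separated molecules, by 0.6 kcal/mol, which counts as about the same. The free energy brings a 39.5 kcal/mol barrier in free energy (harmonic, 1 atm) above the separated molecules at ωB97M-V/def2-TZVP//B3LYP-D3(BJ)/def2-SVP in the gas phase.

What is the treatment of low modes after Grimme? Each vibration's entropy is placed between that of a harmonic oscillator and that of a free rotor, closer to the rotor the softer the vibration, while zero-point energy and enthalpy stay harmonic. With it the calculation has a 39.7 kcal/mol barrier in free energy (low modes after Grimme, 1 atm) above the separated molecules at ωB97M-V/def2-TZVP//B3LYP-D3(BJ)/def2-SVP in the gas phase. The other standard state yields a 37.8 kcal/mol barrier in free energy (low modes after Grimme, 1 M) above the separated molecules at ωB97M-V/def2-TZVP//B3LYP-D3(BJ)/def2-SVP in the gas phase.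

What do other levels give on the same geometries? Side by side, on the geometries optimised at B3LYP-D3(BJ)/def2-SVP, the saddle point's and those of the minima on both sides, the barrier in electronic energy above the separated molecules in the gas phase comes to 17.0 kcal/mol at B3LYP-D3(BJ)/def2-SVP, 20.7 kcal/mol at B3LYP-D3(BJ)/def2-TZVP, 25.3 kcal/mol at ωB97X-D/def2-TZVP and 24.8 kcal/mol at ωB97M-V/def2-TZVP.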